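The ketene `C[C:1](C)=[C:6]=O` carries two methyl groups on C1, and C6 next to it is double-bonded to C1 and to the oxygen. The alkyne `C[C:8]#[C:7]Br` has a methyl group on C8 and a bromine on C7, with a triple bond between these two carbons. The drawn product is `C[C:1]1(C)[C:6](=O)[C:7](Br)=[C:8]1C`. Its ring has four members. Two bonds form, C1-C8 and C6-C7. As drawn, from left to right, this step is a [2+2] cycloaddition of a ketene with an alkyne to a cyclobutenone.

What would one expect from these structures? The forecaster judged the central ketene carbon C6 to be highly electrophilic. It reasoned that the two new bonds could not form in a symmetric way. The methyl group on C8 should push electron density toward C7, and that should make C7 the more nucleophilic alkyne carbon. The alkyne should attack C6 first through C7. The forecaster pictured C1 swinging toward C8 only afterwards, and it reasoned that the two methyl groups on C1 would help this ring closure. Only one bond would be substantially made at the transition state, so the forecaster expected that transition state to be early. It expected a single transition state on a path of two recognizable stages: C6-C7 bonding, then C1-C8 closure. The forecaster reasoned that an alkyne would be a poorer partner here than an alkene, and it expected a barrier above that of a ketene with an alkene.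

Energies are given in electronic energy at B3LYP-D3(BJ)/def2-SVP in the gas phase, unless something else is named, and a barrier is counted from the complex of the two partners. Charges are IAO charges and bond orders are Wiberg bond orders in the IAO basis. Take the atom pairs C1-C8 and C6-C7: 1% into the stretch of the path in which the bonds change, the electronic energy at B3LYP-D3(BJ)/def2-SVP in the gas phase stands at 15.3 kcal/mol above the complex of the two partners; C1-C8 is 3.03 Å long (bond order 0.01), C6-C7 is 2.32 Å long (0.10).

Where on the path does the transition state lie? The transition state lies at 14% of the stretch of the path in which the bonds change. On its position, the blind forecast that the transition state would be early holds: judged by how far the bond changes have come at the transition state, 29% on average (under 40% early, over 60% late), the transition state is early; the per cent of the stretch says where it lies on the way, which is another measure.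

How high is that point? The climb comes out as a 29.0 kcal/mol barrier in electronic energy above the complex of the two partners at ωB97M-V/def2-TZVP//B3LYP-D3(BJ)/def2-SVP in the gas phase. Beside it stands a 24.2 kcal/mol barrier in electronic energy above the complex of the two partners at B3LYP-D3(BJ)/def2-SVP in the gas phase. The blind forecast of 25.0 kcal/mol for the barrier in electronic energy above the complex of the two partners at B3LYP-D3(BJ)/def2-SVP in the gas phase came out 0.8 kcal/mol too high, which counts as a hit.

Do C6-C7 and C1-C8 change together, or one after the other? C6-C7 is half changed at 15% of the stretch of the path in which the bonds change, and C1-C8 is half changed at 67% of that stretch. At the transition state, C6-C7 is further along than C1-C8. As to the sequence, the blind forecast that C6-C7 would change before C1-C8 along the path holds: along the path C1-C8 lags behind C6-C7.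

What shape does the path have as a whole? The forecast that the path would run in two stages holds: the path runs in two stages through a single transition state, with no minimum between them.

The pair to look at now is C1-C8, with C6-C7 beside it: 99% into the stretch of the path in which the bonds change, the electronic energy at B3LYP-D3(BJ)/def2-SVP in the gas phase stands at 15.4 kcal/mol below the complex of the two partners; C1-C8 is 1.71 Å long (bond order 0.86), C6-C7 is 1.47 Å long (1.00). At 99% of that stretch the path is not yet at its end: the energy there lies 33.4 kcal/mol above the minimum at the product end of the path. The calculation gives a -48.8 kcal/mol reaction energy in electronic energy between the minima at the two ends of the path at B3LYP-D3(BJ)/def2-SVP in the gas phase.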